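Which bonds of `CCOC(=O)[CH2:8][C:6](=[O:7])[N-:5][N+:9](C)(C)C>>CCOC(=O)[CH2:8][N:5]=[C:6]=[O:7].C[N:9](C)C` are made and which are broken, and how does this step stand among the steps of its class?

C8-N5 has to be made, while C8-C6 and N5-N9 have to be broken. The step drawn here, read from left to right, is a Curtius-type rearrangement of an N-acyl aminimide, the carbon group passing from the acyl carbon to nitrogen as the tertiary amine leaves.

The left side is a single neutral molecule with two formal charges on adjacent atoms: N5 is negative and N9 is positive. N9 bears three methyl groups and is bonded to N5, and N5 is bonded to the acyl carbon C6, which carries O7 as its carbonyl oxygen. C6 is also bonded to the methylene carbon C8, and C8 bears two hydrogens and the ethyl ester group. The right side has two molecules, both free of formal charges. One is trimethylamine, whose nitrogen is N9, with three methyl groups as its only partners. The other is ethyl isocyanatoacetate, in which the ethyl ester group stands on C8 and C8 is bonded to N5. C6-N5 rises to a double bond. C6 in this product has no bond to carbon, and its two partners are N5 and O7, each joined to it by a double bond.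

Reaction energies are differences between the separate, relaxed molecules of the two sides; the comparison is of electronic energies in the gas phase; the geometries come from B3LYP-D3(BJ)/def2-SVP and stay the same at both levels. From M06-2X/def2-TZVP to ωB97M-V/def2-TZVP this step's reaction energy goes from -15.5 kcal/mol to -14.3 kcal/mol; that is a shift of +1.2 kcal/mol. In this class, with 33 steps counted, the median shift is +1.1 kcal/mol, with eight of ten between +0.7 kcal/mol and +1.3 kcal/mol; this step is among those counted and lies inside that span. With a further step of this class in hand, add 1.1 kcal/mol to the value at M06-2X/def2-TZVP, and the result estimates that step's reaction energy at ωB97M-V/def2-TZVP, usually to within 0.4 kcal/mol, that span's farthest reach from its median; the margin is on the shift between the two levels alone, not on how accurate either level is. This step by the rule: -15.5 kcal/mol plus 1.1 kcal/mol comes to -14.4 kcal/mol; at ωB97M-V/def2-TZVP the calculation gives -14.3 kcal/mol, 0.1 kcal/mol away, inside the margin; without the median shift the two values lie 1.2 kcal/mol apart.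

How often such an estimate holds was counted on some computed cases of the class; for further cases it may hold less often.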